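A: Here is the structure: `C1(N(c2[cH:8][c:5](-[c:1]3[cH:3]c(/C(C)=C/C(O)=O)cc[c:10]3[O:4]C(F)(F)F)[c:6]([CH3:7])cc2OC1(C)C)CC)=O`.

B: Start at the ethyl group on the ring nitrogen. That nitrogen belongs to a lactam ring, which runs on through the carbonyl, a carbon carrying a pair of methyl groups, and an ether oxygen, and which is fused to a benzene ring.

A: Walk along that benzene ring from the carbon holding the ether oxygen, and you reach C6 and then C5. From C5 a single bond goes to C1 of a second benzene ring, which carries a trifluoromethoxy group and a side chain ending in a carboxylic acid.

B: Where do our geometries come from?

A: Geometries and energies come from the neural network potential OrbMol v2.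

B: What kind of motion are we following?

A: No bond forms or breaks: this is the passage of two linked aromatic rings through a common plane.

B: Which atoms flank the moving bond?

A: Next to the axis, C6 bears a methyl group, C8 bears a hydrogen, C10 bears an ether oxygen and C3 bears a hydrogen.

B: Which of them have to meet?

A: Going through the plane brings C6 past C3 and C8 past C10.

B: How far does the twist travel?

A: The twist of one ring against the other reads 2° at the top, against about 60° at the outset and about 65° at the finish. The torsion angle C6-C5-C1-C10 is 177° at the top.

B: Does the bond itself give way?

A: C5-C1 is 1.49 Å at the outset, 1.51 Å at the top and 1.49 Å at the finish. The angle C5-C1-C3 stays at 121° throughout.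

B: How tight do the two passages get?

A: Where C6 passes C3, the nearest approach is H7···H3 at 1.88 Å. Where C8 passes C10, the nearest approach is H8···O4 at 1.99 Å.

B: And what is the barrier?

A: Counting starts at the first minimum, with gas-phase electronic energy. The path crosses a saddle point 13.0 kcal/mol above the start. The path began from a single initial conformer.

B: How do the two ends compare?

A: End minus start comes to 0.3 kcal/mol, and the two count as level.

B: Does this cover both ways round?

A: Only this passage was computed, not the one that brings C6 past C10.

B: How faithful are these energies to their target?

A: The potential imitates ωB97M-V in def2-TZVPD.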